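`C[c:4]1[n:8][n:7][cH:6][n:5][n:10]1.C[C:9]#[C:1]C=O`

Read off the drawing: C4 carries a methyl group and C6 a hydrogen, while on the alkyne C9 carries a methyl group and C1 the aldehyde group. The ring is six-membered and holds four nitrogens. C4 and C6 each have two of those nitrogens as neighbours.

As drawn: `C[c:4]1[n:8][n:7][cH:6][n:5][n:10]1.C[C:9]#[C:1]C=O>>C[C@@:4]12[N:8]=[N:7][C@@H:6]([N:5]=[N:10]1)[C:1](C=O)=[C:9]2C`

As drawn, from left to right, this step is a Diels-Alder reaction of an azine with an alkyne.

Two bonds form, C4-C9 and C6-C1. N10-N5 and N8-N7 gain double-bond character, the four ring C-N bonds become single, and C1-C9 drops from a triple to a double bond.

The forecaster reasoned that the four ring nitrogens would pull density from C4 and C6, which would make the ring the electrophilic partner. The alkyne would then have to donate, but its aldehyde group should deactivate it. The forecaster expected this mismatch to raise the barrier, and it reasoned that the gain from converting the ring should keep the barrier within reach. The methyl group on C4 should push density into that carbon and leave C6 the more electrophilic end. C4-C9 would join two methyl-bearing carbons, and the flat aldehyde group on C1 should get out of the way. C6-C1 should therefore form before C4-C9. The forecaster pictured both bonds closing in a single stage through one transition state. Because the step should be strongly exothermic, the forecaster judged the transition state central.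

Now the path. Unless something else is named, barriers are counted from the complex of the two partners and given in electronic energy, in the gas phase, at B3LYP-D3(BJ)/def2-SVP. By bond order is meant the Wiberg bond order in the IAO basis, by charge the IAO charge.

The two bonds to watch are C4-C9 and C6-C1. 3% into the stretch of the path in which the bonds change, the electronic energy at B3LYP-D3(BJ)/def2-SVP in the gas phase stands at 15.6 kcal/mol above the complex of the two partners; C4-C9 is 2.77 Å long (bond order 0.05), C6-C1 is 2.55 Å long (0.07).

Where does the transition state lie? The transition state is reached at 40% of the stretch of the path in which the bonds change. The blind forecast that the transition state would be central does not hold: early or late is judged here by the bond orders: on average the two forming bonds have come 28% of their way at the transition state (early under 40%, late over 60%), which makes it early; the place on the way, in per cent of the stretch, is a second measure.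

How high is the climb? In the calculation it comes out as a barrier of 26.0 kcal/mol at ωB97M-V/def2-TZVP//B3LYP-D3(BJ)/def2-SVP in the gas phase, in electronic energy, above the complex of the two partners. Beside it stands a barrier of 23.4 kcal/mol at B3LYP-D3(BJ)/def2-SVP in the gas phase, in electronic energy, above the complex of the two partners. The blind forecast of 23.0 kcal/mol for the barrier in electronic energy above the complex of the two partners at B3LYP-D3(BJ)/def2-SVP in the gas phase proved 0.4 kcal/mol too low, which counts as a hit.

Do C4-C9 and C6-C1 change together or one after the other? The blind forecast that C6-C1 would change before C4-C9 along the path has the numbers leaning for it: they put C6-C1 ahead, though not by enough on every measure for a firm call. On the shape of the path, the forecast that the path would run in one stage holds: the path runs in one stage.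

Past the saddle, the atoms to read are again C4, C9, C6 and C1. 98% into the stretch of the path in which the bonds change, the electronic energy at B3LYP-D3(BJ)/def2-SVP in the gas phase stands at 22.1 kcal/mol below the complex of the two partners; C4-C9 is 1.64 Å long (bond order 0.93), C6-C1 is 1.53 Å long (0.98).

The path goes on beyond the point at 98% of that stretch: the energy there is still 13.2 kcal/mol above the minimum at the product end of the path. The calculation gives a -35.3 kcal/mol reaction energy at B3LYP-D3(BJ)/def2-SVP in the gas phase, in electronic energy, between the minima at the two ends of the path.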